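Two bonds form in `c1ccc([C:8]#[N+:2][CH2-:7])cc1.CS[C:5]#[CH:9]>>CS[C:5]1=[CH:9][C:8](c2ccccc2)=[N:2][CH2:7]1`: C8-C9 and C7-C5, and no bond is drawn as breaking. As drawn, from left to right, this step is a 1,3-dipolar cycloaddition of a nitrile ylide to an alkyne. The nitrile ylide `c1ccc([C:8]#[N+:2][CH2-:7])cc1` carries a phenyl group on C8, and C8 is triply bonded to N2, which bears the positive formal charge. N2 has only C8 and C7 as neighbours. C7 is a methylene end with two hydrogens and the negative formal charge. The alkyne `CS[C:5]#[CH:9]` has a methylthio group attached through sulfur at C5 and a single hydrogen at C9. The C9-C5 triple bond drops to a double bond. What is new in `CS[C:5]1=[CH:9][C:8](c2ccccc2)=[N:2][CH2:7]1` is a five-membered ring through C5, C9, C8, N2 and C7, with both formal charges gone. In that ring C8 bears the phenyl group and a double bond to N2, C9 bears its hydrogen, C5 bears the methylthio group, and C7 is a ring methylene. Counted from the separated molecules: electronic energies, gas phase, geometries from B3LYP-D3(BJ)/def2-SVP throughout. This step's barrier reads 2.0 kcal/mol at B3LYP-D3(BJ)/def2-SVP and 3.4 kcal/mol at B3LYP-D3(BJ)/def2-TZVP, a move by +1.4 kcal/mol. Its class, 415 steps computed alike, has a median of +1.6 kcal/mol for that change, with eight of ten from +1.3 kcal/mol to +2.2 kcal/mol: this step lies inside that span. On a next step computed alike the B3LYP-D3(BJ)/def2-SVP barrier and the class's median together estimate the barrier that B3LYP-D3(BJ)/def2-TZVP would give, allowance 0.6 kcal/mol: of the steps counted, eight of ten or more bear that out. On this step itself the barrier at B3LYP-D3(BJ)/def2-SVP lies 1.4 kcal/mol from the one at B3LYP-D3(BJ)/def2-TZVP; the median added brings it to 3.6 kcal/mol, 0.2 kcal/mol away: within the allowance. This step is itself among the 415 steps counted.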